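What is the barrier of the step below, and on what choices does its value depend? In `n1c(cc(-c2ccc(cc2)Cl)o1)-c1cccc(OC[N:8](C)C)c1.[CH3:6][Cl:1]>>c1c(Cl)ccc(-c2cc(-c3cc(ccc3)OC[N+:8](C)(C)[CH3:6])no2)c1.[Cl-:1]`, N8 on the left bears two methyl groups and a methylene group, and the methylene carbon is bonded to an oxygen on a benzene ring. C6 bears three hydrogens and Cl1. The other chlorine of the substrate sits on a separate benzene ring, and none of its bonds is among those that change. On the right, N8-C6 forms and C6-Cl1 breaks. N8 carries four carbons and a formal positive charge in the product, and Cl1 stands alone as chloride.

The change drawn is an SN2 attack on an alkyl halide by a tertiary amine.

How high is the barrier of this one saddle point? What does it read in another kind of energy, and from where is it counted? For this answer, the measure is gas-phase electronic energy, from the separated molecules, unless noted. A neural network potential named OrbMol v2 provided both energies and geometries. This step has a barrier of 30.1 kcal/mol, in electronic energy, above the isolated molecules. The barrier comes from a single initial conformer.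

Now the kind of energy. Treating low modes after Grimme places the entropy of each vibration between that of a harmonic oscillator and that of a free rotor, the softer vibrations lying nearer the rotor, while zero-point energy and enthalpy stay harmonic. Free energy (1 atm, 298 K, low modes treated after Grimme) instead of electronic energy raises the barrier counted from the separated molecules by 12.3 kcal/mol. The step then carries a barrier of 42.4 kcal/mol, in free energy, above the separate molecules.

Now the zero, for two partners that meet. Back in electronic energy, the same saddle point carries a barrier of 32.2 kcal/mol, in electronic energy, above the complex of the two partners. The electronic barrier is 2.1 kcal/mol higher from the partners' complex than from the isolated molecules. The free-energy count for that zero gives a barrier of 35.4 kcal/mol, in free energy, above the complex of both partners. The potential approximates ωB97M-V in def2-TZVPD.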